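`N#C[c:2]1[cH:5][cH:9]o[cH:7]1.C[C:8]([N+](=O)[O-])=[CH2:1]`

Notes to self, starting from the bonds. C9-C8 forms and C7-C1 forms; these are the only two new bonds, and nothing is broken outright. Inside the furan, C9-C5 drops to a single bond and C2-C7 drops to a single bond, while C5-C2 rises to a double bond. In the alkene partner, C8-C1 drops to a single bond.

The players: `N#C[c:2]1[cH:5][cH:9]o[cH:7]1` is a five-membered ring with one oxygen, with the cyano group on C2. C9 and C7 are the two ring carbons next to the oxygen. `C[C:8]([N+](=O)[O-])=[CH2:1]` carries both the methyl group and the nitro group on C8, and C1 is the methylene end. The product is `C[C@:8]1([N+](=O)[O-])[C@H:9]2O[C@H:7]([C:2](C#N)=[CH:5]2)[CH2:1]1`, an oxygen-bridged bicycle. At the transition state the reacting atoms form a ring of six atoms, and this is the exo approach.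

Questions to keep open. How high is the saddle point above the two separate molecules? Does that height stay put when the same geometries are re-evaluated with other functionals? What does a continuum solvent do to it?

Convention before any energy: the level is ωB97M-V/def2-TZVP//B3LYP-D3(BJ)/def2-SVP in the gas phase and the energies are given in electronic energy, unless something else is named; a barrier is counted from the separated molecules.

With that fixed, the calculation gives a barrier in electronic energy above the separated molecules at ωB97M-V/def2-TZVP//B3LYP-D3(BJ)/def2-SVP in the gas phase that comes to 20.6 kcal/mol.

Now the other functionals: keeping the structures of the saddle point and of the minima on both sides as B3LYP-D3(BJ)/def2-SVP gave them, the barrier in electronic energy above the separated molecules in the gas phase is 14.9 kcal/mol at B3LYP-D3(BJ)/def2-SVP, 23.1 kcal/mol at B3LYP/6-31G(d), 16.1 kcal/mol at M06-2X/6-31G(d), 14.5 kcal/mol at PBE0-D3(BJ)/def2-TZVP and 20.6 kcal/mol at ωB97M-V/def2-TZVP.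

Next, each one against the geometry's own level. For the plain hybrid, going from B3LYP-D3(BJ)/def2-SVP to B3LYP/6-31G(d)//B3LYP-D3(BJ)/def2-SVP, in electronic energy in the gas phase, raises the barrier, counted from the separated molecules, by 8.2 kcal/mol. For the next functional, going from B3LYP-D3(BJ)/def2-SVP to M06-2X/6-31G(d)//B3LYP-D3(BJ)/def2-SVP, in electronic energy in the gas phase, raises the barrier, counted from the separated molecules, by 1.2 kcal/mol. For the third, going from B3LYP-D3(BJ)/def2-SVP to PBE0-D3(BJ)/def2-TZVP//B3LYP-D3(BJ)/def2-SVP, in electronic energy in the gas phase, moves the barrier, counted from the separated molecules, by 0.4 kcal/mol, which counts as about the same.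

The surroundings come at the end of these notes. As computed, going from the gas phase to a conductor-like polarizable continuum model of toluene at B3LYP-D3(BJ)/def2-SVP, in electronic energy, moves the barrier, counted from the separated molecules, by 0.8 kcal/mol, which counts as about the same. Next to it, going from the gas phase to the SMD (solvation model based on density) continuum model of toluene at B3LYP-D3(BJ)/def2-SVP, in electronic energy, moves the barrier, counted from the separated molecules, by 0.9 kcal/mol, which counts as about the same.

Two entries remain. In the calculation, going from the gas phase to a conductor-like polarizable continuum model of acetonitrile at B3LYP-D3(BJ)/def2-SVP, in electronic energy, lowers the barrier, counted from the separated molecules, by 1.5 kcal/mol. And to close, going from the gas phase to the SMD (solvation model based on density) continuum model of acetonitrile at B3LYP-D3(BJ)/def2-SVP, in electronic energy, lowers the barrier, counted from the separated molecules, by 2.5 kcal/mol.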